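Which bonds have to be made and broken in `C[C:3]1=[CH:8][C@H:6]2[CH:9]=[C:5](c3ccccc3)[C@@H:2]1[C:10](=O)[O:7]2>>O=[C:10]=[O:7].C[c:3]1[cH:2][c:5](-c2ccccc2)[cH:9][cH:6][cH:8]1`? Reading the labels across the arrow, C2-C10 and C6-O7 break, and no new bond forms between atoms that were apart.

The step drawn here, read from left to right, is a retro-Diels-Alder loss of carbon dioxide from the bicyclic adduct of a 2-pyrone and an alkyne.

What does the molecule on the left look like? The reactant `C[C:3]1=[CH:8][C@H:6]2[CH:9]=[C:5](c3ccccc3)[C@@H:2]1[C:10](=O)[O:7]2` has two bridgehead carbons, C2 and C6, and each of them bears one hydrogen. Three bridges of two atoms each join these carbons: C3 and C8, then C5 and C9, then C10 and O7. C3-C8 and C5-C9 are drawn as double bonds. The third bridge is a cyclic ester link: C10 is a carbonyl carbon bonded to C2, and O7 is the ester oxygen bonded to C6.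

What leaves? The third bridge departs whole, C10 with its carbonyl oxygen and with O7, as the carbon dioxide `O=[C:10]=[O:7]`. O7-C10 rises to a double bond in that molecule.

What stays behind? The atoms C2, C3, C8, C6, C9 and C5 make a six-membered carbon ring on the left of the arrow, and that ring stays closed. It comes out as the benzene ring of `C[c:3]1[cH:8][cH:6][cH:9][c:5](-c2ccccc2)[cH:2]1`. C2-C5, C2-C3, C9-C6 and C6-C8 are drawn as single bonds on the left and gain double-bond character. C3-C8 and C5-C9, drawn double on the left, end as bonds of the benzene ring. The hydrogens on C2 and C6 stay on those atoms.

What does this step carry at and beside the breaking bonds? C3 bears a methyl group and C5 bears a phenyl group, and both of these atoms are bonded to C2. C2 therefore has a substituted carbon on each side within the ring. On the other bridgehead, the ring neighbours of C6 are C8 and C9, and each of them bears one hydrogen and no other group. The two breaking bonds also differ in kind: C2-C10 joins two carbons, and C6-O7 joins a carbon to the ester oxygen. In the product, C2 stands between the methyl-bearing and the phenyl-bearing ring carbons.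

How far along its path does the saddle point of this step lie, and where does that stand among steps of its class?

How far a bond has come means the share that it has made of its change in Wiberg bond order between the path's two ends; energies are electronic, at B3LYP-D3(BJ)/def2-SVP, in the gas phase, counted from the minimum at the reactant end of the path. 12.8 kcal/mol is the barrier, -49.8 kcal/mol the reaction energy. At the saddle point C2-C10 measures 1.70 Å (bond order 0.70) and C6-O7 measures 1.95 Å (bond order 0.44).

On the mean the two breaking bonds have come 37% of their way at the saddle point; the 372 steps of its class computed alike show a median of 39%, eight of ten between 36% and 41%: this step lies at the lower edge of that span, within a point of its end. These steps split at their median reaction energy, -53.4 kcal/mol: the more downhill half has its saddle points at a median of 39%, the other half at 39%: within a point of each other: in this class the two halves do not part; this step is of the less downhill half. Three classes computed alike, in the order of their median reaction energies, each with that median and with the median of how far the bonds have come at its saddle points: this step's class, 372 steps: -53.4 kcal/mol, 39%; an electrocyclic ring opening of a cyclobutene, 210 steps: -9.5 kcal/mol, 45%; a ring opening of an aziridine to an azomethine ylide, 51 steps: -1.2 kcal/mol, 58%.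

Over the steps of this step's class the bond in C2-C10's place is the further along at the saddle point in 0 of every 100, the one in C6-O7's place in 83; in 17 the two are level or no call can be made; in this step C6-O7 is the further along. On a next step of this step's class allow for 3 points to either side of the class's median: eight of ten or more of its steps lie within that. At the more reliable ωB97M-V/def2-TZVP the median reaction energy for the ring opening of an aziridine to an azomethine ylide would be about +7 kcal/mol in place of -1.2 kcal/mol, so over half of the steps counted for it are uphill, not downhill.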